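Which bonds have to be made and broken in `Clc1ccc([CH:4]=[N+:3]=[N-:1])cc1.CC(=O)[C:8]#[CH:2]>>CC(=O)[C:8]1=[CH:2][C@@H:4](c2ccc(Cl)cc2)[N:3]=[N:1]1`, and what sits at the atoms that react?

The step drawn here, read from left to right, is a 1,3-dipolar cycloaddition of a diazo compound to an alkyne.

Two bonds have to be made, C4-C2 and N1-C8, and no bond is cut outright: every pair of atoms bonded in the reactants is still bonded in the product. Two of the existing bonds change as drawn. C4-N3, a double bond in the diazo compound, drops to a single bond. C2-C8, the triple bond of the alkyne, drops to a double bond. N1-N3 is drawn as a double bond on both sides of the arrow.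

The diazo compound reacts through a chain of three atoms. C4 is its carbon end and carries one hydrogen and a para-chlorophenyl group. N3, the middle atom, bears the formal positive charge and is bonded to C4 and N1 alone. N1 is the terminal atom and bears the formal negative charge. The alkyne has two different ends: C2 is the terminal carbon and carries one hydrogen, while C8 carries the acetyl group. As drawn, the carbon end C4 joins the hydrogen-bearing C2, and the terminal N1 joins the acetyl-bearing C8. At the saddle point the reacting atoms form a ring of five atoms.

New in the product is a ring of five atoms, closed by C4-C2 and N1-C8, and no formal charge remains. C4 is now a stereocentre, drawn with one configuration, and bears its hydrogen, its aryl group, N3 and C2. C2 bears its hydrogen, and C8 bears the acetyl group and N1.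

Electronic energies in the gas phase, barriers from the separated molecules; both levels on geometries from B3LYP-D3(BJ)/def2-SVP. This step's barrier is 7.7 kcal/mol at B3LYP-D3(BJ)/def2-SVP and 9.4 kcal/mol at B3LYP-D3(BJ)/def2-TZVP: it moves by +1.7 kcal/mol. Among the 226 steps of its class computed alike the median move is +2.8 kcal/mol; between +1.8 kcal/mol and +4.6 kcal/mol lie eight of ten: this step lies under the lower end of that span. In eight of ten or more of these steps the class's median, added to the barrier at B3LYP-D3(BJ)/def2-SVP, gave the barrier at B3LYP-D3(BJ)/def2-TZVP to within 1.8 kcal/mol: on a next step of the class computed alike allow for that much. For this step too the sum came within the allowance: 10.5 kcal/mol, 1.1 kcal/mol from its barrier at B3LYP-D3(BJ)/def2-TZVP.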